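`CC(=O)O/C(C)=[C:9]1/[CH2:3][C:6](=O)[O:1]1`

C3-C6 and O1-C9 are the two bonds that have to break in `CC(=O)O/C(C)=[C:9]1/[CH2:3][C:6](=O)[O:1]1>>CC(=O)OC(C)=[C:9]=[CH2:3].O=[C:6]=[O:1]`.

As drawn, from left to right, this step is a loss of carbon dioxide from a 4-alkylidene beta-lactone to an allene.

What holds these atoms in the reactant? The reactant `CC(=O)O/C(C)=[C:9]1/[CH2:3][C:6](=O)[O:1]1` contains a four-membered ring of C9, C3, C6 and O1. C3 is a methylene carbon between C9 and C6, and O1 links C6 to C9. C6 is a carbonyl carbon: it bears a doubly bonded oxygen outside the ring, and its single bond to O1 completes a cyclic ester.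

What sits on C9? C9 is doubly bonded to a carbon outside the ring, and that carbon bears a methyl group and the oxygen of an acetate ester.

What is new in the products? C3-C9 rises to a double bond, and C9 stands as the central carbon of the allene `[CH2:3]=[C:9]=C(C)OC(C)=O`, with C3 as its methylene end. C6-O1 rises to a double bond, and C6 departs in carbon dioxide, `O=C=O`, bearing two doubly bonded oxygens.

Counted from the reactant at its lowest located minimum: electronic energies, gas phase, geometries from B3LYP-D3(BJ)/def2-SVP throughout. This step's barrier reads 49.9 kcal/mol at B3LYP/def2-SVP and 48.5 kcal/mol at B3LYP-D3(BJ)/def2-SVP, a move by -1.4 kcal/mol. Its class, 60 steps computed alike, has a median of -0.8 kcal/mol for that change, with eight of ten from -1.4 kcal/mol to -0.4 kcal/mol: this step lies at the lower edge of that span. Take the barrier at B3LYP/def2-SVP of a next step computed alike and add the median of its class; the barrier at B3LYP-D3(BJ)/def2-SVP should lie within 0.6 kcal/mol of that: of the steps counted, eight of ten or more bear that out. 1.4 kcal/mol is this step's miss with nothing added, 0.6 kcal/mol its miss with the median added (49.9 kcal/mol gives 49.1 kcal/mol, against 48.5 kcal/mol at B3LYP-D3(BJ)/def2-SVP); the second is within the allowance. This step belongs to the 60 steps counted.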